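On the left of `F[C:6]([CH:7]=[CH2:2])=[CH2:9].O=[N+]([O-])/[CH:8]=[CH:4]/C(F)(F)F>>O=[N+]([O-])[C@H:8]1[CH2:2][CH:7]=[C:6](F)[CH2:9][C@@H:4]1C(F)(F)F`, a fluorine sits on C6, next to the terminal carbon C9, and C2 at the far end of the chain bears two hydrogens. On the alkene, C8 carries the nitro group and C4 carries the trifluoromethyl group. C2-C8 and C9-C4 form, and a ring of six atoms closes. C7-C6 rises to a double bond, C2-C7 drops to a single bond, C6-C9 drops to a single bond and C8-C4 drops to a single bond. The step drawn here, read from left to right, is a Diels-Alder reaction. The transition state on this path is exo, with the nitro group as the reference group, and its reacting atoms form a ring of six atoms.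

The forecaster reasoned that the two groups on the alkene would leave it strongly electron poor. It reasoned that the fluorine would activate the diene weakly. The forecaster concluded that this polarisation should ease the climb. The forecaster argued that joining C8 to C2, the terminus remote from the fluorine, should be the poorer electronic match and should push the barrier up somewhat, but that premise is probably mistaken, since this orientation pairs C9, the end to which the fluorine donates, with the electrophilic C4, normally the better match. For the overall energy change, the forecaster reasoned that trading two pi bonds for two sigma bonds should take the step steeply downhill, and it assumed that the substituents would not alter this.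

For the numbers that follow, unless the sentence names something else, read every energy as electronic energy at ωB97M-V/def2-TZVP on geometries from B3LYP-D3(BJ)/def2-SVP in the gas phase and every barrier as measured from the separated molecules. The saddle point stands at a 13.1 kcal/mol barrier at ωB97M-V/def2-TZVP//B3LYP-D3(BJ)/def2-SVP in the gas phase, in electronic energy, above the separated molecules. The blind forecast of 17.5 kcal/mol for the barrier in electronic energy above the separated molecules at ωB97M-V/def2-TZVP//B3LYP-D3(BJ)/def2-SVP in the gas phase came out 4.4 kcal/mol too high.

That bare electronic figure is only the starting point for the other kinds of energy. Zero-point energy is the vibrational energy that a molecule keeps even in its lowest state, the motion that no cooling can remove. With this term included, the calculation places the saddle point at a 14.7 kcal/mol barrier at ωB97M-V/def2-TZVP//B3LYP-D3(BJ)/def2-SVP in the gas phase, in electronic energy with zero-point energy, above the separated molecules. Enthalpy comes next, with a 13.9 kcal/mol barrier at ωB97M-V/def2-TZVP//B3LYP-D3(BJ)/def2-SVP in the gas phase, in enthalpy, above the separated molecules. The harmonic treatment of free energy yields a 28.7 kcal/mol barrier at ωB97M-V/def2-TZVP//B3LYP-D3(BJ)/def2-SVP in the gas phase, in free energy (harmonic, 1 atm), above the separated molecules. Taken as a shift, at B3LYP-D3(BJ)/def2-SVP in the gas phase, free energy (harmonic, 1 atm) in place of electronic energy raises the barrier, counted from the separated molecules, by 15.6 kcal/mol. Handling the low modes after Grimme gives a 29.0 kcal/mol barrier at ωB97M-V/def2-TZVP//B3LYP-D3(BJ)/def2-SVP in the gas phase, in free energy (low modes after Grimme, 1 atm), above the separated molecules. The change of standard state leaves two further values for the same saddle point. The harmonic one is a 26.8 kcal/mol barrier at ωB97M-V/def2-TZVP//B3LYP-D3(BJ)/def2-SVP in the gas phase, in free energy (harmonic, 1 M), above the separated molecules. The one with low modes after Grimme is a 27.1 kcal/mol barrier at ωB97M-V/def2-TZVP//B3LYP-D3(BJ)/def2-SVP in the gas phase, in free energy (low modes after Grimme, 1 M), above the separated molecules.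

The path leads on to the product. The step has a reaction energy of -45.5 kcal/mol at B3LYP-D3(BJ)/def2-SVP in the gas phase, in electronic energy, between the minima at the two ends of the path. The calculation also has a reaction energy of -47.9 kcal/mol at ωB97M-V/def2-TZVP//B3LYP-D3(BJ)/def2-SVP in the gas phase, in electronic energy, between the minima at the two ends of the path. It further has a reaction energy of -53.7 kcal/mol at ωB97M-V/def2-TZVP//B3LYP-D3(BJ)/def2-SVP in the gas phase, in electronic energy, between the separate, relaxed molecules of the two sides. The blind forecast of -40.0 kcal/mol for the reaction energy in electronic energy between the separate, relaxed molecules of the two sides at ωB97M-V/def2-TZVP//B3LYP-D3(BJ)/def2-SVP in the gas phase came out 13.7 kcal/mol too high.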